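One drawing was all the forecaster had: `Fc1cccc(/[C:8]([CH3:3])=[CH:7]/[CH:1]=[O:9])c1>>Fc1cccc([C:8](=[CH2:3])/[CH:7]=[CH:1]\[OH:9])c1`. Its first thought concerned the price of the change. It reasoned that trading the aldehyde's carbon-oxygen double bond for an enol should cost energy.

The step drawn here, read from left to right, is a [1,5] sigmatropic shift of hydrogen from a methyl group, cis to the carbonyl group, to the oxygen of an enone or enal, giving a dienol.

What can be read off the drawing with certainty? H3 starts on the methyl carbon C3, and C3 is joined to C8. C8 carries the fluorophenyl ring and a double bond to C7. C7 is joined to C1, and C1 carries the double bond to O9. The H3-C3 bond breaks and the H3-O9 bond forms. Between those two ends, C3-C8 rises to a double bond, C8-C7 drops to a single bond, C7-C1 rises to a double bond and C1-O9 drops to a single bond.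

From the expected cost, the forecaster inferred a late transition state. It pictured a product-like structure, with the carbon-hydrogen bond already well stretched and the oxygen-hydrogen bond well formed. The forecaster argued that the hydrogen must bridge a long distance, and that the bonds would be only partly formed along the way. It guessed a figure for the barrier on those grounds, and a length for each of the two bonds to H3.

A sceptic wants each of those claims checked against a number, and the first thing to settle is what the energies mean. Energies are given in electronic energy at ωB97M-V/def2-TZVP//B3LYP-D3(BJ)/def2-SVP in the gas phase and a barrier is counted from the minimum at the reactant end of the path, unless something else is named.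

Does the step cost anything from end to end? The calculation finds a 7.5 kcal/mol reaction energy at ωB97M-V/def2-TZVP//B3LYP-D3(BJ)/def2-SVP in the gas phase, in electronic energy, between the minima at the two ends of the path.

Next comes the height of the saddle point, and two questions stand in front of it. Does a surrounding medium count for anything? Going from the gas phase to a conductor-like polarizable continuum model of acetonitrile at B3LYP-D3(BJ)/def2-SVP, in electronic energy, raises the barrier, counted from the reactant at its lowest located minimum, by 1.1 kcal/mol. Going from the gas phase to the SMD (solvation model based on density) continuum model of toluene at B3LYP-D3(BJ)/def2-SVP, in electronic energy, moves the barrier, counted from the reactant at its lowest located minimum, by 0.5 kcal/mol: the two values count as about the same.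

Does the height hang on the choice of functional and basis set? Keeping the structures of the saddle point and of the minima on both sides as B3LYP-D3(BJ)/def2-SVP gave them, the barrier in electronic energy above the minimum at the reactant end of the path in the gas phase is 26.3 kcal/mol at B3LYP-D3(BJ)/def2-SVP, 24.5 kcal/mol at PBE0-D3(BJ)/def2-SVP, 28.7 kcal/mol at ωB97X-D/6-311+G(d,p), 28.0 kcal/mol at ωB97X-D/def2-SVP and 28.1 kcal/mol at ωB97M-V/def2-TZVP. The blind forecast of 36.0 kcal/mol for the barrier in electronic energy above the minimum at the reactant end of the path at ωB97M-V/def2-TZVP//B3LYP-D3(BJ)/def2-SVP in the gas phase was 7.9 kcal/mol too high.

Where, then, does H3 stand at the saddle point? The check has to begin from a known starting point on the carbon side, where the optimised reactant has H3-C3 measuring 1.09 Å at the reactant end of the path. The saddle point itself has H3-C3 measuring 1.40 Å at the transition state. The forecast of 1.42 Å for H3-C3 was 0.02 Å too long, which counts as a hit.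

The oxygen side needs the same two readings. The optimised product has H3-O9 measuring 0.97 Å at the product end of the path. The saddle point has H3-O9 measuring 1.24 Å at the transition state. As for that distance, the forecast of 1.24 Å for H3-O9 was exactly right, which counts as a hit.

Distances between different pairs of atoms cannot be set side by side directly, and the next question needs a second measure. The bond orders are of Wiberg's kind, in the IAO basis and the charges are IAO charges, at B3LYP-D3(BJ)/def2-SVP.

What do the two bonds to the moving hydrogen look like at the saddle point? The calculation has a bond order of 0.42 for H3-O9 at the transition state and a bond order of 0.43 for H3-C3. The carbon chain must be asked as well. On its methyl side it shows a bond order of 1.36 for C3-C8 and a bond order of 1.34 for C8-C7. Toward the oxygen it shows a bond order of 1.41 for C7-C1 and a bond order of 1.43 for C1-O9.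

What happens to the charge on the hydrogen in transit? The calculation places 0.17 e on H3 at the reactant end of the path and 0.27 e on H3 at the transition state. The atom it leaves has -0.41 e on C3 at the reactant end of the path and -0.46 e on C3 at the transition state. The atom it reaches has -0.40 e on O9 at the reactant end of the path and -0.41 e on O9 at the transition state.

One question remains: how far along the path does the saddle point lie? The path runs in one stage. H3-O9 has made 51% of its change in bond order at the transition state. H3-C3 has made 55% of its change in bond order. H3-C3 and H3-O9 are about equally far along at the transition state. The two forming and breaking bonds have made 53% of their change in bond order on average at the transition state. The blind forecast that the transition state would be late does not hold: the transition state is central.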